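`N#C[C:8]1=[CH:9][CH:5]=[CH:6]C1.C[N:7]=[O:3]`

Student: When a paper quotes a barrier for this cycloaddition, how does the number depend on the level at which it was obtained?

Tutor: Look at the ring of atoms in which the bonds change. At the saddle point the reacting atoms form a ring of six: C8, C9, C5 and C6 of the diene `N#CC1=CC=CC1`, and N7 and O3 of its partner `CN=O`. The labelled reaction is `N#C[C:8]1=[CH:9][CH:5]=[CH:6]C1.C[N:7]=[O:3]>>C[N:7]1[C@:8]2(C#N)C[C@@H:6]([CH:5]=[CH:9]2)[O:3]1`. Two bonds form: C8-N7 is a new bond, and C6-O3 is a new bond. Inside the diene, C8-C9 drops to a single bond and C5-C6 drops to a single bond. Between them, C9-C5 rises to a double bond. In the partner, N7-O3 drops to a single bond. C8 carries the cyano group and N7 a methyl group, and the product `CN1O[C@@H]2C=C[C@@]1(C#N)C2` is bicyclic. The approach found is the exo one.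

The saddle point and the minima on both sides were optimised at B3LYP-D3(BJ)/def2-SVP in the gas phase. The two other levels are single points on those same structures. That leaves three questions. What does each change of level do to the barrier? How high is the barrier at each level? And what does the reaction energy come to at each of them?

A convention is needed for the energies: barriers are counted from the separated molecules; unless something else is named they are given in electronic energy, in the gas phase, at B3LYP-D3(BJ)/def2-SVP.

Take the shifts before the barriers themselves. With the related level, going from B3LYP-D3(BJ)/def2-SVP to B3LYP/6-31G(d)//B3LYP-D3(BJ)/def2-SVP, in electronic energy in the gas phase, raises the barrier, counted from the separated molecules, by 6.7 kcal/mol. For the remaining level, going from B3LYP-D3(BJ)/def2-SVP to PBE0-D3(BJ)/def2-SVP//B3LYP-D3(BJ)/def2-SVP, in electronic energy in the gas phase, lowers the barrier, counted from the separated molecules, by 2.2 kcal/mol.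

Now the heights, in the same order of levels. The geometry's own level yields a barrier of 16.9 kcal/mol in electronic energy above the separated molecules at B3LYP-D3(BJ)/def2-SVP in the gas phase. On the same structures comes a barrier of 23.6 kcal/mol in electronic energy above the separated molecules at B3LYP/6-31G(d)//B3LYP-D3(BJ)/def2-SVP in the gas phase. The third entry is a barrier of 14.8 kcal/mol in electronic energy above the separated molecules at PBE0-D3(BJ)/def2-SVP//B3LYP-D3(BJ)/def2-SVP in the gas phase.

The reaction energies get their own paragraph, again in that order. The calculation finds a -8.5 kcal/mol reaction energy in electronic energy between the separate, relaxed molecules of the two sides at B3LYP-D3(BJ)/def2-SVP in the gas phase. Next stands a -2.3 kcal/mol reaction energy in electronic energy between the separate, relaxed molecules of the two sides at B3LYP/6-31G(d)//B3LYP-D3(BJ)/def2-SVP in the gas phase. The list closes with a -15.4 kcal/mol reaction energy in electronic energy between the separate, relaxed molecules of the two sides at PBE0-D3(BJ)/def2-SVP//B3LYP-D3(BJ)/def2-SVP in the gas phase.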